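Before anything changes, the reactant is an N-oxide nitrogen that carries three things: an oxide oxygen, a cumulated two-carbon unit ending in a methylene group, and an amidine-type carbon bearing a methyl group and an imine N-H. The whole step is `[H]/N=[C:1](\C)[N+:2]([O-:3])=[C:5]=C>>[H]/N=[C:1](\C)[C:5](=C)[N:2]=[O:3]`. As drawn, C5-C1 forms and C1-N2 breaks, and the product is a nitroso group on a vinyl carbon.

Atom by atom, the IAO charge, at B3LYP-D3(BJ)/def2-SVP, in e at the reactant end of the path, then at the transition state, then at the product end: O3 -0.53, -0.36, -0.27; N2 0.23, 0.17, 0.06; C1 0.26, 0.23, 0.17; C5 0.10, 0.09, 0.05.

O3 is the oxide oxygen, drawn with a formal negative charge in the reactant and as the terminal atom of the nitroso group in the product. In the calculation, on the way to the transition state O3 has become more positive by 0.17 e: the largest such shift among the labelled atoms.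

By the transition state about half of the shift in charge on the labelled atoms has taken place.

Again reactant end, transition state, product end of the path: the Wiberg orders (IAO basis, at B3LYP-D3(BJ)/def2-SVP) of the bonds that change: C5-C1 0.01, 0.42, 0.99; C1-N2 0.87, 0.48, 0.02; N2-O3 1.23, 1.49, 1.82; C5-N2 1.56, 1.37, 1.09.

Over the bonds that form or break (C5-C1 and C1-N2), and not over those that only change their order, the synchronicity at the transition state comes to 0.96; at 1 all of them would have gone through the same share of their change in bond order.

C5 is the central carbon of the cumulated unit, held between the nitrogen and the methylene end, and C1 is the imine carbon with the methyl group. For the vibration at the saddle point, C5-C1 makes up 62% of the stretching of the two forming and breaking bonds in the transition state's imaginary mode (620i cm-1): the largest share.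

O3 is no end of C5-C1. It is attached to N2, the atom that joins C5 and C1 in the reactant, and lies two bonds away from each end, outside the three-membered ring of the transition state.

For the migration of the imine carbon from N2 to C5 the calculation gives a barrier of 41.2 kcal/mol in electronic energy above the minimum at the reactant end of the path at ωB97M-V/def2-TZVP//B3LYP-D3(BJ)/def2-SVP in the gas phase.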